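`O=[S@:3](C(F)F)[O:4][CH2:5][CH:7]=[CH2:8]`

On S3 sit a difluoromethyl group and a doubly bonded oxygen, and the step as drawn is `O=[S@:3](C(F)F)[O:4][CH2:5][CH:7]=[CH2:8]>>O=[S:3](C(F)F)([CH2:8][CH:7]=[CH2:5])=[O:4]`. As drawn, from left to right, this step is a [2,3] rearrangement of an allyl sulfinate to an allyl sulfone. The molecule on the left is the allyl sulfinate: S3 has three neighbours, the difluoromethyl carbon, the doubly bonded oxygen and O4, and it is drawn as a stereocentre. O4 holds the allyl chain by its methylene carbon C5; C5 is joined to C7, and C7 carries the terminal methylene C8 through a double bond. The molecule on the right is the allyl sulfone: S3 has four neighbours, the difluoromethyl carbon, C8 and two doubly bonded oxygens, one of them O4, and it is a stereocentre no longer. The new bond is C8-S3, and C5-O4 is lost. O4-S3 rises to a double bond. C7-C5 rises to a double bond and C8-C7 drops to a single bond, and C5 is now the terminal methylene. Electronic energies in the gas phase are used throughout; both levels are run on one set of geometries, from B3LYP-D3(BJ)/def2-SVP; a reaction energy is the difference between the reactant and the product, each at its lowest located minimum. From M06-2X/def2-TZVP to ωB97M-V/def2-TZVP this step's reaction energy goes from -7.1 kcal/mol to -9.4 kcal/mol; the shift is -2.3 kcal/mol. Among the 98 steps counted for this class, shifts run from -2.4 kcal/mol to -1.8 kcal/mol in eight cases of ten, with a median of -2.1 kcal/mol; this step, one of those counted, lies inside that span. For a further step in this class, take 2.1 kcal/mol off the value at M06-2X/def2-TZVP, and the result estimates that step's reaction energy at ωB97M-V/def2-TZVP, allowing 0.3 kcal/mol, that span's farthest reach from its median; such a margin covers the move from one level to the other and says nothing of the error left at the second. For this step the rule yields -7.1 kcal/mol less 2.1 kcal/mol, that is -9.2 kcal/mol; the calculation at ωB97M-V/def2-TZVP has -9.4 kcal/mol, a gap of 0.2 kcal/mol, inside the margin; taken over unchanged, the value at M06-2X/def2-TZVP would lie 2.3 kcal/mol from the one at ωB97M-V/def2-TZVP.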